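`O=C(C(F)(F)F)[C:9](C(=O)C(F)(F)F)=[S+:1][O-:2].c1coc([C:7]#[CH:6])n1`

Look at the ring in which the bonds change, class: five atoms, namely S1, O2, C6, C7 and C9. Here is the reaction as drawn: `O=C(C(F)(F)F)[C:9](C(=O)C(F)(F)F)=[S+:1][O-:2].c1coc([C:7]#[CH:6])n1>>O=C(C(F)(F)F)[C:9]1(C(=O)C(F)(F)F)[S:1][O:2][CH:6]=[C:7]1c1ncco1`. As drawn, from left to right, this step is a 1,3-dipolar cycloaddition of a sulfine (a thiocarbonyl oxide) to an alkyne. Partner A is `O=C([C:9](=[S+:1][O-:2])C(=O)C(F)(F)F)C(F)(F)F`, which bears S1, O2 and C9, and partner B is `[CH:6]#[C:7]c1ncco1`, which bears C6 and C7.

What has to happen to the drawn structures? C9-C7 forms, O2-C6 forms, and the ring closes. C9-S1, drawn double in partner A, drops to a single bond. C7-C6, drawn triple in partner B, becomes a double bond. Now read the groups. C9 carries two carbonyl groups, each bearing a trifluoromethyl group. Sulfur has a formal plus charge and oxygen a formal minus charge. C7 carries the oxazole ring, and C6 carries a hydrogen.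

That leaves you with open questions. How long are the new bonds at the saddle point, and how far has each come? Which partner gives electrons? What does the bending cost, and how high is the pass?

Take the geometry. The optimised structure has lengths of 2.34 Å for C9-C7 and 1.97 Å for O2-C6 at the transition state. The closed ring has C9-C7 measuring 1.52 Å at the product end of the path and O2-C6 measuring 1.34 Å.

How far along is that? One word on terms: by bond order is meant the Wiberg bond order in the IAO basis, by charge the IAO charge, at B3LYP-D3(BJ)/def2-SVP. The bond order of C9-C7 at the transition state, 0.27, is smaller than that of O2-C6, 0.39. Put as progress, C9-C7 stands at 28% of its change in bond order at the transition state, and O2-C6 stands at 35% of its change in bond order. On average the two forming bonds stand at 31% of their change in bond order, and this is an early transition state. And the bonds of the old framework? The saddle point has a C9-S1 bond order of 1.30 at the transition state, a C7-C6 bond order of 2.34 and an S1-O2 bond order of 1.16. What of the path's shape? The structure has a synchronicity of 0.89 at the transition state, and the path runs in one stage.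

Who gives electrons? Partner B has given up 0.11 e of charge at the transition state, and partner A has taken up 0.11 e of charge at the transition state. Among the frontier orbitals, the gap from the HOMO of partner B to the LUMO of partner A at B3LYP-D3(BJ)/def2-SVP, 2.2 eV, is smaller than the gap from the HOMO of partner A to the LUMO of partner B at B3LYP-D3(BJ)/def2-SVP, 7.2 eV.

Now for the energies. Note the convention: what follows is electronic energy at ωB97M-V/def2-TZVP on geometries from B3LYP-D3(BJ)/def2-SVP in the gas phase, with each barrier counted from the separated molecules, wherever nothing else is named. What does it cost to bend each partner into shape? The electronic distortion energy of partner B at B3LYP-D3(BJ)/def2-SVP in the gas phase, 10.2 kcal/mol, is smaller than that of partner A, 15.2 kcal/mol. Between the bent partners, the calculation has an electronic interaction energy of -19.5 kcal/mol between the two distorted partners at the transition state at B3LYP-D3(BJ)/def2-SVP in the gas phase.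

How high is the pass, then? The step faces an 18.4 kcal/mol barrier at ωB97M-V/def2-TZVP//B3LYP-D3(BJ)/def2-SVP in the gas phase, in electronic energy, above the separated molecules. And where does it end? The finished ring stands at a -61.3 kcal/mol reaction energy at ωB97M-V/def2-TZVP//B3LYP-D3(BJ)/def2-SVP in the gas phase, in electronic energy, between the separate, relaxed molecules of the two sides.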